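I start with what the forecaster could see, and what it could not. It had the structures, the bonds that change, the level and the medium. It had no number from the calculation. The step reads `COC(OC)[C@@H:9]1[CH:11]=[CH:8][CH2:10][CH:4]=[CH:2]1>>COC(OC)[c:9]1[cH:11][cH:8][cH:10][cH:4][cH:2]1.[H][H]`. As drawn, from left to right, this step is a loss of dihydrogen from a cyclohexa-1,4-diene to an arene.

I read the drawing. The ring has six carbons. C9 carries H9 and a side carbon with two methoxy groups. C10 carries H10 and no side group. I walk the ring from C9: C11, C8, C10, C4, C2, and back. That puts C9 and C10 opposite each other. C11-C8 and C4-C2 are the two double bonds as drawn. Two bonds break: H9-C9 and C10-H10. One bond forms: H9-H10. The side group stays on C9, and the ring ends up as an arene ring.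

Now I retell the forecaster's reasoning. The forecaster reasoned that both carbon-hydrogen bonds would stretch in a single motion. It expected one saddle point and no intermediate. The forecaster argued that two strong bonds would have to break at once. It expected the gain from the new ring to arrive only once the ring had nearly flattened. It expected the side group on C9 to weaken H9-C9 only marginally. From these points the forecaster inferred one figure for the barrier. The forecaster assumed a symmetric transfer. It expected C10-H10 to stretch as far as H9-C9. It expected H9-H10 to be short already at the saddle point. The forecaster concluded that the transition state would be central, neither clearly early nor clearly late.

Now I turn to what the calculation gives. Energies are given in free energy (harmonic, 1 atm) at ωB97X-D/def2-TZVP//B3LYP-D3(BJ)/def2-SVP in the gas phase, unless something else is named, and a barrier is counted from the reactant at its lowest located minimum. I take the overall energy of the step before its barrier. The step comes with a -13.5 kcal/mol reaction energy in free energy (harmonic, 1 atm) between the separate, relaxed molecules of the two sides at ωB97X-D/def2-TZVP//B3LYP-D3(BJ)/def2-SVP in the gas phase. How high is the climb? The calculation finds a barrier of 47.3 kcal/mol in free energy (harmonic, 1 atm) above the reactant at its lowest located minimum at ωB97X-D/def2-TZVP//B3LYP-D3(BJ)/def2-SVP in the gas phase. The blind forecast of 43.0 kcal/mol for the barrier in free energy (harmonic, 1 atm) above the reactant at its lowest located minimum at ωB97X-D/def2-TZVP//B3LYP-D3(BJ)/def2-SVP in the gas phase was 4.3 kcal/mol too low.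

Now the bonds, one at a time. I begin on the side of the ring that has no side group. The optimised structures have C10-H10 measuring 1.11 Å at the reactant end of the path and C10-H10 measuring 1.49 Å at the transition state. The forecast of 1.47 Å for C10-H10 was 0.02 Å too short, which counts as a hit. Its counterpart across the ring comes next. Here the path has H9-C9 measuring 1.11 Å at the reactant end of the path and H9-C9 measuring 1.50 Å at the transition state. H9-C9 at the transition state, 1.50 Å, and C10-H10, 1.49 Å, are about the same.

I move to the bond between the two hydrogens. The computed geometry has H9-H10 measuring 1.04 Å at the transition state. The forecast of 1.02 Å for H9-H10 was 0.02 Å too short, which counts as a hit. The same bond then shows H9-H10 measuring 0.76 Å at the product end of the path.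

Lengths are one view. I want bond orders next. By bond order is meant the Wiberg bond order in the IAO basis, by charge the IAO charge, at B3LYP-D3(BJ)/def2-SVP. The bond order of H9-C9 at the transition state, 0.46, and that of C10-H10, 0.47, are about the same. Beside them stands H9-H10 with a bond order of 0.42 at the transition state.

Now the ring itself. I read C9-C11 with a bond order of 1.17, C9-C2 with a bond order of 1.16 and C8-C10 with a bond order of 1.19. The remaining three ring bonds are C10-C4 with a bond order of 1.18, C11-C8 with a bond order of 1.71 and C4-C2 with a bond order of 1.72.

Next I check the charges on the atoms that lose their link. The calculation assigns a charge of 0.14 e on H9 at the reactant end of the path and a charge of 0.03 e on H9 at the transition state. The other hydrogen carries a charge of 0.14 e on H10 at the reactant end of the path and a charge of 0.04 e on H10 at the transition state. The carbon with the side group has a charge of -0.13 e on C9 at the reactant end of the path and a charge of -0.04 e on C9 at the transition state. The carbon opposite has a charge of -0.25 e on C10 at the reactant end of the path and a charge of -0.16 e on C10 at the transition state.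

The question of timing remains. Along the path the bonds change in one stage. Along the path H9-C9 and C10-H10 change together. H9-C9 and C10-H10 are about equally far along at the transition state. I put a figure on each bond. H9-C9 stands at 49% of its change in bond order at the transition state. C10-H10 stands at 49% of its change in bond order. H9-H10 stands at 42% of its change in bond order. The three forming and breaking bonds have made 47% of their change in bond order on average. The blind forecast that the transition state would be central holds: the saddle point is central.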